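Look at the reactant `C/[CH:6]=[C:1](/N)[C:2](=[O:3])[NH:4]O` and see what sits on the reacting atoms. C6 is the outer carbon of the alkene and carries a methyl group and one hydrogen. C1 is the inner alkene carbon, and it bears an amino group. C2 is the carbonyl carbon, double-bonded to O3, and N4 is the nitrogen attached to it, which itself carries a hydroxy group. Now the product, `C[C@@H:6]([C:1](N)=[C:2]=[O:3])[NH:4]O`. What has to happen? N4-C6 forms and N4-C2 breaks. C1-C6 drops to a single bond, and C2-C1 rises to a double bond, so that C1, C2 and O3 end up as a cumulated chain. The nitrogen travels from one end of a three-carbon span to the other, and the reacting atoms N4, C2, C1 and C6 form a ring of four atoms at the transition state.

What would you say with the structures alone in front of you? A forecaster tried exactly that. The forecaster reasoned, mistakenly, that the amino group on C1 pushes electron density toward the carbonyl group and thereby weakens the bond from N4 to C2 (in fact the amino group donates through the alkene to C6, not to the carbonyl). It reasoned that the same group makes C6 a poor acceptor for the nitrogen. The forecaster thought that the hydroxy group on N4 makes this nitrogen a better leaving fragment. The old bond should therefore loosen ahead of the new one, and the path should run in two stages through its single transition state. The forecaster judged the cumulated product costly to make, so the transition state should be late. The forecaster argued that a shift of this kind lacks a good orbital route through a cramped four-membered arrangement, and it expected a high barrier on those grounds.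

Now walk along the path. Two conventions come with us: charges are IAO charges and bond orders are Wiberg bond orders in the IAO basis, and energies are given in electronic energy at B3LYP-D3(BJ)/def2-SVP in the gas phase, unless something else is named, and a barrier is counted from the minimum at the reactant end of the path.

Where do the atoms stand at the start of the stretch? Look at the two bonds to N4: 1% into the stretch of the path in which the bonds change, the electronic energy at B3LYP-D3(BJ)/def2-SVP in the gas phase stands at 13.5 kcal/mol above the minimum at the reactant end of the path; N4-C6 is 2.80 Å long (bond order 0.01), N4-C2 is 1.42 Å long (1.04).

Next, keep your eye on the same two bonds and on the energy, and move to the middle of the stretch. There, 50% into that stretch the energy stands at 60.4 kcal/mol; N4-C6 is 1.89 Å long (bond order 0.62), N4-C2 is 1.54 Å long (0.80).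

Which of the two bonds to nitrogen moves first? On the sequence: the blind forecast that N4-C2 would change before N4-C6 along the path does not hold: along the path N4-C6 changes before N4-C2. And does the path break into separate phases? On its shape: the forecast that the path would run in two stages does not hold: the path runs in one stage.

Where does the top of the path lie? The calculation says that the transition state comes at 46% of the stretch of the path in which the bonds change. On the position of the transition state: the blind forecast that the transition state would be late does not hold: judged by how far the bond changes have come, the transition state is early.

How high is the climb? The calculation gives a barrier of 61.6 kcal/mol in electronic energy above the minimum at the reactant end of the path at B3LYP-D3(BJ)/def2-SVP in the gas phase. On the same geometries, the second method gives a barrier of 62.2 kcal/mol in electronic energy above the minimum at the reactant end of the path at ωB97M-V/def2-TZVP//B3LYP-D3(BJ)/def2-SVP in the gas phase. On the height: the blind forecast of 42.0 kcal/mol for the barrier in electronic energy above the minimum at the reactant end of the path at B3LYP-D3(BJ)/def2-SVP in the gas phase came out 19.6 kcal/mol too low.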